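The bonds that have to be made and broken run between the labelled atoms of this reaction: `C[c:9]1[cH:5][cH:2]c(=O)o[cH:1]1.C[C:8]#[C:7]Br>>C[C:9]1=[CH:5][C@H:2]2C(=O)O[C@@H:1]1[C:7](Br)=[C:8]2C`.

As drawn, from left to right, this step is a Diels-Alder reaction of a 2-pyrone with an alkyne.

What are the two molecules? The ring molecule `C[c:9]1[cH:5][cH:2]c(=O)o[cH:1]1` has six ring atoms: five carbons and one oxygen. An unlabelled carbonyl carbon stands between that ring oxygen and C2, and the ring runs on through C5 and C9 to C1, which closes back onto the ring oxygen. C2, C5 and C1 each carry a hydrogen, and C9 carries a methyl group. The partner `C[C:8]#[C:7]Br` is an alkyne with a triple bond C8-C7, a methyl group on C8 and a bromine on C7.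

Which bonds are made? There are two, C2-C8 and C1-C7. The methyl-bearing alkyne carbon C8 joins the ring carbon next to the carbonyl carbon, and the bromine-bearing alkyne carbon C7 joins the ring carbon next to the ring oxygen.

Which bonds are broken? As drawn, none is lost outright, and four change order. Written with alternating bonds, the ring has C2-C5 and C9-C1 as double bonds and C5-C9 as a single bond. C2-C5 drops to a single bond, C9-C1 drops to a single bond, and C5-C9 rises to a double bond. The triple bond C8-C7 becomes a double bond.

What is new in the product `C[C:9]1=[CH:5][C@H:2]2C(=O)O[C@@H:1]1[C:7](Br)=[C:8]2C`? A six-membered carbon ring now runs through C1, C7, C8, C2, C5 and C9, and the ester group of the old ring spans C1 and C2 as a bridge. C1 and C2 each keep a hydrogen and are stereocentres as drawn. The new double bond C5-C9 bears a hydrogen on C5 and a methyl group on C9, and the double bond C8-C7 bears a methyl group on C8 and a bromine on C7.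

In this class two molecules meet at the saddle point; level, geometries and harmonic frequencies: B3LYP-D3(BJ)/def2-SVP; ideal gases, 298.15 K, 1 atm each; barriers count from the separated molecules. A Gibbs free energy of activation adds to the electronic barrier the changes in zero-point energy, thermal enthalpy and, times minus the temperature, entropy. This reaction's barrier: 17.8 kcal/mol in electronic energy, 30.1 kcal/mol in free energy; the correction is +12.3 kcal/mol. Two molecules become one unit at the saddle point, so free motion turns into vibration: the entropy term alone comes to +12.1 kcal/mol. 157 reactions of the class are counted: their median correction is +13.5 kcal/mol, and four of five run from +12.4 kcal/mol to +14.8 kcal/mol; here it lies under that range. Among these reactions a correction of +13.5 kcal/mol brought the electronic barrier to the one in free energy, within a margin of 1.3 kcal/mol, in at least four cases in five. Here: 17.8 kcal/mol plus 13.5 kcal/mol makes 31.3 kcal/mol, against 30.1 kcal/mol computed: 1.2 kcal/mol apart, inside the margin; the margin is the longer of that range's two sides from the median, so a reaction beyond the end nearer the median can still lie inside it.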